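`CC[C@@:5]1(C2CC2)[CH2:6][C:4](=O)[O:9]1>>CC[C:5](C1CC1)=[CH2:6].O=[C:4]=[O:9]`

`CC[C@@:5]1(c2ccccc2Cl)[CH2:6][C:4](=O)[O:9]1>>CC[C:5](c1ccccc1Cl)=[CH2:6].O=[C:4]=[O:9]`

Read from left to right, both reactions drawn here are of one class: each is a loss of carbon dioxide from a beta-lactone ([2+2] cycloreversion to an alkene).

One group is swapped between the two structures, the group on C5: the cyclopropyl member has a three-membered carbon ring there, joined through one of its carbons, and the 2-chlorophenyl member has a benzene ring with a chlorine on the carbon next to the point of attachment. Everything else in the starting molecules is the same. Each is a four-membered lactone ring made of C4, C6, C5 and O9. C4 is the carbonyl carbon and carries a doubly bonded oxygen outside the ring. C6 is a methylene. C5 has no hydrogen: it holds O9, C6, an ethyl group and the swapped group. In both members, two ring bonds break, C6-C4 and C5-O9. C6-C5 rises to a double bond, and O9-C4 rises to a double bond. The swapped group therefore stands directly on a reacting atom, one that gives up its bond to O9. One product is carbon dioxide, built from C4, O9 and the carbonyl oxygen. The other is an alkene with C6 as its methylene end and C5 as its other end, which keeps the ethyl group and the swapped group.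

A barrier means, for both members, the height above the reactant at its lowest located minimum; both media use one set of geometries, optimised in the gas phase; all barriers here are electronic energies from one level, B3LYP-D3(BJ)/def2-SVP; a gap is called only where it is larger than 1.0 kcal/mol.

The cyclopropyl member comes to a barrier of 31.4 kcal/mol in the gas phase, the 2-chlorophenyl member to one of 35.8 kcal/mol; between the two lies a gap of 4.4 kcal/mol, the cyclopropyl member being the lower.

The barriers in a conductor-like polarizable continuum model of toluene are 27.4 kcal/mol for the cyclopropyl member and 33.7 kcal/mol for the 2-chlorophenyl member; the gap is 6.3 kcal/mol, and the lower barrier is the cyclopropyl member's.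

The cyclopropyl member's barrier moves by -4.0 kcal/mol from the gas phase to the conductor-like model of toluene, the 2-chlorophenyl member's by -2.1 kcal/mol; the 2-chlorophenyl member's barrier less the cyclopropyl member's makes a gap of +4.4 kcal/mol before the change and of +6.3 kcal/mol after, a move of 1.9 kcal/mol.

Over 196 counted pairs, made of 106 reactions of this class, a single barrier moves by a median of 2.2 kcal/mol, the gap of a pair by a median of 0.8 kcal/mol, signs left aside; eight of ten gaps stay within 1.6 kcal/mol; counted over the 151 pairs whose gap is called in the gas phase: the same order in the conductor-like model of toluene in 145, the other order in none, too close to call in 6; this pair is one of those counted.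

When a further pair of the class is taken up, take the gap in the gas phase as the estimate of the gap in the conductor-like model of toluene, usually to within 1.6 kcal/mol; against a gap's 0.8 kcal/mol, a barrier's own median move is 2.2 kcal/mol: twice as much or more; what is counted is what the change of medium does to a pair's gap, not the error of the continuum model.

Worked on this pair: a move of 1.9 kcal/mol, beyond the allowance of 1.6 kcal/mol; the pair's order holds: the cyclopropyl member has the lower barrier in the gas phase and in the conductor-like model of toluene.

How often such an estimate holds was counted on some computed cases of the class; for further cases it may hold less often.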